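The bonds to be made and broken are those of `C[C:6](=[CH2:3])[CH:7]=[O:9].C[C:8]1=[CH:1]C1>>C[C:6]1=[CH:7][O:9][C@@H:1]2C[C@:8]2(C)[CH2:3]1`. Two bonds form: C3-C8 forms between the two molecules, and O9-C1 forms as the link that closes a ring. No pair of atoms loses its connection altogether: the bonds that give way are double bonds, and a single bond stays in each place.

What are the two molecules? The one on the left is an unsaturated aldehyde. Its C3 is a terminal methylene carbon doubly bonded to C6, and C6 is singly bonded to the aldehyde carbon C7, which is doubly bonded to O9. The one on the right is a cyclopropene, with C8 doubly bonded to C1 and both of them joined to the ring's methylene carbon.

The step drawn here, read from left to right, is a hetero-Diels-Alder reaction of a heterodiene with an alkene.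

What does this mean bond by bond? In the aldehyde, C3-C6 drops to a single bond, C7-O9 drops to a single bond, and C6-C7 rises to a double bond. In the cyclopropene, C8-C1 drops to a single bond. The two ends of the aldehyde's four-atom chain, C3 and O9, are the atoms that take the new bonds, C3 at C8 and O9 at C1.

What do the reacting atoms carry? C3 bears two hydrogens. C6 bears a methyl group, and C7 bears one hydrogen. O9 bears no substituent. On the other partner, C8 bears a methyl group and C1 bears one hydrogen, and each of these two carbons also belongs to the three-membered ring.

What comes out? The product has a six-membered ring that runs C3, C6, C7, O9, C1, C8 and back to C3. Inside it lies the new double bond C6-C7, with the methyl group still on C6, and O9 is now the ring oxygen of an enol ether. The three-membered ring stays, and it shares the C1 and C8 atoms with the new ring. C8 now has four carbon neighbours, C1 has oxygen, two carbons and one hydrogen, and both are stereocentres as drawn.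

Energies are electronic, at B3LYP-D3(BJ)/def2-SVP in the gas phase, counted from the complex of the two partners; how far a bond has come means the share made of its change in Wiberg bond order between the path's two ends. The step has a barrier of 12.9 kcal/mol and a reaction energy of -49.8 kcal/mol. At the saddle point C3-C8 measures 2.17 Å (bond order 0.36) and O9-C1 measures 2.24 Å (bond order 0.23).

The 153 steps of its class, computed alike, have a median of 36% for how far the two forming bonds have come at the saddle point, and eight of ten lie between 28% and 42%; here it is 29% on the mean: this step lies at the lower edge of that span, within a point of its end. Of these steps the half with a reaction energy of -28.7 kcal/mol or under has its saddle points at a median of 32%, the other half at 39%: in this class the bonds have come less far at the saddle points of the more downhill steps; this step is of the more downhill half. Beside two other classes computed alike, from the most downhill on, each with its median reaction energy and the median of how far the bonds have come at its saddle points: a 1,3-dipolar cycloaddition of a nitrile imine to a carbonyl group, 66 steps: -43.4 kcal/mol, 26%; this step's class, 153 steps: -28.7 kcal/mol, 36%; a 1,5-shift of a silyl group between the two oxygens of a silyl enol ether of a 1,3-dicarbonyl compound, 49 steps: +0.7 kcal/mol, 50%.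

In 67 of every 100 steps of this step's class the bond that stands in C3-C8's place is further along at the saddle point than the one in O9-C1's, in 0 the other way round; in 33 the two are level or no call can be made; for this step no call can be made. Within 8 points of the median of this step's class: there lie eight of ten or more of its steps, and so much a next step of the class has to allow for; less far the more downhill that next step is.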